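In `C[C@@H:7](c1ccoc1)/[CH:2]=[CH:5]\[CH:3]=[CH2:4]` the saturated carbon C7 carries four different things: a methyl group, a furyl ring, the hydrogen H7 and the chain carbon C2. From C2 the chain runs through C5 and C3 to the terminal methylene C4, with double bonds drawn at C2-C5 and C3-C4. In the product `C/[C:7](c1ccoc1)=[CH:2]/[CH:5]=[CH:3]\[CH3:4]` the hydrogen stands on C4. H7-C7 breaks and H7-C4 forms. C7-C2 rises to a double bond, C5-C3 rises to a double bond, C2-C5 drops to a single bond and C3-C4 drops to a single bond. The furyl ring is then attached directly to a doubly bonded carbon.

The forecaster reasoned that a hydrogen migration of this kind is demanding in its unsubstituted form. It reasoned that the old bond to hydrogen would be largely given up at the saddle point while the new one would be only partly made. The methyl group and the furyl ring on C7 were expected to stabilise the character developing there, so the forecaster expected a barrier somewhat below that of the parent. For the reaction energy, the forecaster argued that the product's diene would gain alkyl substitution and conjugation with the furan ring. It thought that the two groups flanking the new double bond would offset part of that gain.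

A convention is needed at this point: unless something else is named, an energy here is an electronic energy at ωB97M-V/def2-TZVP on geometries from B3LYP-D3(BJ)/def2-SVP in the gas phase, and a barrier is counted from the reactant at its lowest located minimum. For this hydrogen shift the calculation gives a 37.7 kcal/mol barrier in electronic energy above the reactant at its lowest located minimum at ωB97M-V/def2-TZVP//B3LYP-D3(BJ)/def2-SVP in the gas phase. On the height of the saddle point, the blind forecast of 31.0 kcal/mol for the barrier in electronic energy above the reactant at its lowest located minimum at ωB97M-V/def2-TZVP//B3LYP-D3(BJ)/def2-SVP in the gas phase lies 6.7 kcal/mol under the calculated value. Between the two sides there is a reaction energy in electronic energy between the separate, relaxed molecules of the two sides at ωB97M-V/def2-TZVP//B3LYP-D3(BJ)/def2-SVP in the gas phase that comes to -4.9 kcal/mol. The blind forecast of -6.0 kcal/mol for the reaction energy in electronic energy between the separate, relaxed molecules of the two sides at ωB97M-V/def2-TZVP//B3LYP-D3(BJ)/def2-SVP in the gas phase lies 1.1 kcal/mol under the calculated value and counts as a hit.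

The same saddle point carries other numbers when only the level is exchanged: on the geometries optimised at B3LYP-D3(BJ)/def2-SVP, the saddle point's and those of the minima on both sides, the barrier in electronic energy above the reactant at its lowest located minimum in the gas phase comes to 33.3 kcal/mol at B3LYP-D3(BJ)/def2-SVP, 36.9 kcal/mol at B3LYP/6-31G(d), 36.4 kcal/mol at M06-2X/6-31G(d), 35.4 kcal/mol at ωB97X-D/def2-SVP and 37.7 kcal/mol at ωB97M-V/def2-TZVP. Against the geometry's own level, in electronic energy in the gas phase, the change from B3LYP-D3(BJ)/def2-SVP to B3LYP/6-31G(d)//B3LYP-D3(BJ)/def2-SVP raises the barrier, counted from the reactant at its lowest located minimum, by 3.6 kcal/mol. Likewise, in electronic energy in the gas phase, the change from B3LYP-D3(BJ)/def2-SVP to M06-2X/6-31G(d)//B3LYP-D3(BJ)/def2-SVP raises the barrier, counted from the reactant at its lowest located minimum, by 3.1 kcal/mol. For the third functional, in electronic energy in the gas phase, the change from B3LYP-D3(BJ)/def2-SVP to ωB97X-D/def2-SVP//B3LYP-D3(BJ)/def2-SVP raises the barrier, counted from the reactant at its lowest located minimum, by 2.2 kcal/mol.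

The medium comes next. Going from the gas phase to a conductor-like polarizable continuum model of toluene at B3LYP-D3(BJ)/def2-SVP, in electronic energy, moves the barrier, counted from the reactant at its lowest located minimum, by 0.4 kcal/mol, which counts as about the same. With the other model of that solvent, going from the gas phase to the SMD (solvation model based on density) continuum model of toluene at B3LYP-D3(BJ)/def2-SVP, in electronic energy, moves the barrier, counted from the reactant at its lowest located minimum, by 0.4 kcal/mol, which counts as about the same. Going from the gas phase to a conductor-like polarizable continuum model of acetonitrile at B3LYP-D3(BJ)/def2-SVP, in electronic energy, moves the barrier, counted from the reactant at its lowest located minimum, by 0.7 kcal/mol, which counts as about the same. Finally, going from the gas phase to the SMD (solvation model based on density) continuum model of acetonitrile at B3LYP-D3(BJ)/def2-SVP, in electronic energy, moves the barrier, counted from the reactant at its lowest located minimum, by 0.8 kcal/mol, which counts as about the same.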